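`C1CC1/[CH:6]=[S+:2]/[O-:1].FC(F)(F)[C:3]#[CH:9]`

A cyclopropyl group and a hydrogen sit on C6, and a trifluoromethyl group sits on C3, in the reaction as drawn: `C1CC1/[CH:6]=[S+:2]/[O-:1].FC(F)(F)[C:3]#[CH:9]>>FC(F)(F)[C:3]1=[CH:9][C@@H:6](C2CC2)[S:2][O:1]1`.

As drawn, from left to right, this step is a 1,3-dipolar cycloaddition of a sulfine (a thiocarbonyl oxide) to an alkyne.

This sulfine has two forms, and this step starts from the one with the larger group on carbon across from the oxygen; its barrier and reaction energy count from that form alone.

What do the two molecules bring? In the sulfine `[O-:1]/[S+:2]=[CH:6]/C1CC1`, C6 is doubly bonded to S2, and S2 carries O1; S2 bears a formal positive charge and O1 a formal negative one. The alkyne `[CH:9]#[C:3]C(F)(F)F` has a triple bond between C3 and C9, with a hydrogen on C9.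

Which new bonds appear? C6-C9 forms between the sulfine carbon and the alkyne carbon that bears the hydrogen. O1-C3 forms between the oxygen and the alkyne carbon that bears the trifluoromethyl group.

What becomes of the multiple bonds? C6-S2 drops to a single bond. C9-C3, triple in the alkyne, is a double bond in the product.

What does the product hold? The structure `FC(F)(F)[C:3]1=[CH:9][C@@H:6](C2CC2)[S:2][O:1]1` carries no formal charge and contains a five-membered ring of O1, S2, C6, C9 and C3. With four different substituents, C6 is a stereocentre.

The level is B3LYP-D3(BJ)/def2-SVP throughout, and the kind of energy is electronic; a solvent model enters by single points alone, on the geometries optimised in the gas phase; barriers are heights above the separated molecules.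

In the gas phase this step's barrier is 9.6 kcal/mol; in a conductor-like polarizable continuum model of toluene it is 10.7 kcal/mol: a change of +1.1 kcal/mol.

Among the steps counted for the class, 695 in all, the shifts centre on a median of +1.7 kcal/mol, with eight of ten inside +0.9 kcal/mol to +2.3 kcal/mol; this step, itself counted, lies within that span.

Should a further step of the class come up, the class's rule gives that step's barrier in the conductor-like model of toluene as the one in the gas phase plus 1.7 kcal/mol, the margin being 0.8 kcal/mol, the span's greatest distance from the median; no error of a continuum model is in that margin, only the spread of the shift.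

Carried out on this step, the rule gives 9.6 kcal/mol plus 1.7 kcal/mol, that is 11.3 kcal/mol, beside 10.7 kcal/mol computed in the conductor-like model of toluene, a distance of 0.6 kcal/mol, inside the margin; without the 1.7 kcal/mol of the rule the gap is 1.1 kcal/mol. A basis as small as def2-SVP describes oxidised sulfur poorly. On the same geometries the more reliable ωB97M-V/def2-TZVP gives this step a gas-phase barrier of 18.9 kcal/mol.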